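What happens to the barrier of this nitrone addition when the 3,5-difluorophenyl group on the alkyne is replaced by a pentafluorophenyl group?

Let us begin with the drawing. The 3,5-difluorophenyl member is `COC(=O)C[N+:1](=[CH2:4])[O-:9].Fc1cc(F)cc([C:5]#[CH:2])c1>>COC(=O)C[N:1]1[CH2:4][C:5](c2cc(F)cc(F)c2)=[CH:2][O:9]1`. The nitrone `[CH2:4]=[N+:1]([O-:9])CC(=O)OC` has a methylene end, C4, double-bonded to N1, which is formally positive. N1 also carries O9, which is formally negative, and a methylene group bearing the ester group. The alkyne `[CH:2]#[C:5]c1cc(F)cc(F)c1` has a hydrogen on C2 and the aryl ring on C5. Two bonds form, C4-C5 and O9-C2, and these close a five-membered ring. C4-N1 drops to a single bond, and the triple bond between C5 and C2 appears as a double bond in the product.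

The nitrone stays the same in the other member, whose alkyne is `[CH:2]#[C:5]c1c(F)c(F)c(F)c(F)c1F`. The one change is the ring attached directly to C5, an atom of a new bond. The 3,5-difluorophenyl ring has two fluorines, neither of them next to the ring carbon attached to C5. The pentafluorophenyl ring has fluorine at all five free positions, two of them next to that ring carbon.

The forecaster reasoned that the filled orbital of the nitrone would engage the empty orbital of the alkyne. It expected the more electron-poor alkyne to react faster. The forecaster argued that the pentafluorophenyl ring would lower that empty orbital considerably. The forecaster concluded that the pentafluorophenyl alkyne would have the lower barrier, and it judged that the gap would be clear.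

What follows is electronic energy at ωB97M-V/def2-TZVP on geometries from B3LYP-D3(BJ)/def2-SVP in the gas phase, with each barrier counted from the separated molecules, wherever nothing else is named. Concerning the order of the two members, the blind forecast that the pentafluorophenyl member would have the lower barrier holds: the barrier in electronic energy above the separated molecules at ωB97M-V/def2-TZVP//B3LYP-D3(BJ)/def2-SVP in the gas phase for the 3,5-difluorophenyl member, 10.0 kcal/mol, is higher than that for the pentafluorophenyl member, 8.2 kcal/mol. The blind forecast of 2.5 kcal/mol for the gap by which the pentafluorophenyl member would lie below the other, both barriers taken in electronic energy above the separated molecules at ωB97M-V/def2-TZVP//B3LYP-D3(BJ)/def2-SVP in the gas phase, came out 0.7 kcal/mol too large, which counts as a hit. As the calculation has it, the barrier in electronic energy above the separated molecules at ωB97M-V/def2-TZVP//B3LYP-D3(BJ)/def2-SVP in the gas phase of the 3,5-difluorophenyl member lies 1.8 kcal/mol above that of the pentafluorophenyl member.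

Now we can look at the two transition states. Bond orders are Wiberg bond orders in the IAO basis, at B3LYP-D3(BJ)/def2-SVP. The varied ring stands on C5. The bond to ask about next is C4-C5, and then O9-C2. The 3,5-difluorophenyl structure has C4-C5 at 2.28 Å and O9-C2 at 2.03 Å at the transition state of the 3,5-difluorophenyl member, and at the transition state of the 3,5-difluorophenyl member, O9-C2 and C4-C5 are about equally far along. The pentafluorophenyl structure has C4-C5 at 2.32 Å and O9-C2 at 2.03 Å at the transition state of the pentafluorophenyl member, and O9-C2 and C4-C5 are about equally far along at the transition state of the pentafluorophenyl member. Setting the two side by side, C4-C5 at the transition state of the pentafluorophenyl member, 2.32 Å, is longer than that bond at the transition state of the 3,5-difluorophenyl member, 2.28 Å. The two members are about the same in the O9-C2 distance, the share of its change in bond order that C4-C5 has made and the share of its change in bond order that O9-C2 has made, all at the transition state. On the position along the path, the transition state is early in both members.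

What remains is the end of the step, where the five-membered ring is closed. There, the reaction energy in electronic energy between the separate, relaxed molecules of the two sides at ωB97M-V/def2-TZVP//B3LYP-D3(BJ)/def2-SVP in the gas phase for the 3,5-difluorophenyl member, -53.8 kcal/mol, is higher than that for the pentafluorophenyl member, -56.4 kcal/mol. Finally, for the method used on the geometries, the barrier in electronic energy above the separated molecules at B3LYP-D3(BJ)/def2-SVP in the gas phase for the pentafluorophenyl member, 1.8 kcal/mol, is lower than that for the 3,5-difluorophenyl member, 4.1 kcal/mol.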